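`CO[C:7]1=[C:8](C2CCC2)[CH2:3][O:1][C:6](=O)[CH2:2]1`

Which quantity at the transition state moves along with the barrier when the one thing exchanged in this ring is the group on C8?

A sceptic begins by asking what the ring does at all. Take the cyclobutyl member, `CO[C:7]1=[C:8](C2CCC2)[CH2:3][O:1][C:6](=O)[CH2:2]1>>CO[C:7]([C:8](C1CCC1)=[CH2:3])=[CH2:2].O=[C:6]=[O:1]`. The ring of the reactant has six atoms as drawn. Around it run O1, C6, C2, C7, C8 and C3, with a carbonyl oxygen on C6, a methoxy group on C7 and a double bond between C7 and C8. Two bonds break, C2-C6 and C3-O1, and the drawn reaction makes no bond between atoms that were apart. C2-C7 rises to a double bond, C8-C3 rises to a double bond, O1-C6 rises to a double bond, and C7-C8 drops to a single bond. Carbon dioxide leaves with C6 and O1, and the diene `[CH2:2]=[C:7](OC)[C:8](=[CH2:3])C1CCC1` stays behind. Is this the same in every member? As drawn, yes: all six reactants lose the same two bonds, and the difference lies in the group on C8 alone.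

Where does that group stand relative to the reacting atoms? C8 is itself a ring atom, bonded to C7 and to C3. C3 is the carbon that loses its bond to O1. The bond from C8 to the group stays intact throughout.

The six reactants are cyclobutyl `CO[C:7]1=[C:8](C2CCC2)[CH2:3][O:1][C:6](=O)[CH2:2]1`, formyl `CO[C:7]1=[C:8](C=O)[CH2:3][O:1][C:6](=O)[CH2:2]1`, propyl `CCC[C:8]1=[C:7](OC)[CH2:2][C:6](=O)[O:1][CH2:3]1`, ethyl `CC[C:8]1=[C:7](OC)[CH2:2][C:6](=O)[O:1][CH2:3]1`, propanoyl `CCC(=O)[C:8]1=[C:7](OC)[CH2:2][C:6](=O)[O:1][CH2:3]1` and methoxycarbonyloxy `COC(=O)O[C:8]1=[C:7](OC)[CH2:2][C:6](=O)[O:1][CH2:3]1`. What do they have in common as drawn? The atom bound to C8 sorts them into three families. In the cyclobutyl, propyl and ethyl members it is a carbon with single bonds alone. In the formyl and propanoyl members it is a carbonyl carbon, double-bonded to an oxygen. In the methoxycarbonyloxy member it is an oxygen, and a carbonyl group sits beyond that oxygen.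

Drawings fix which bonds change; they give no energy. Three questions are open, then. How high is the barrier in each member? What does the transition state look like in each? Does any quantity of that structure vary with the barrier?

Ask for the yardstick before any number: the level is ωB97M-V/def2-TZVP//B3LYP-D3(BJ)/def2-SVP in the gas phase and the energies are given in electronic energy, unless something else is named; a barrier is counted from the reactant at its lowest located minimum. In the calculation, in rising order of the barrier in electronic energy above the reactant at its lowest located minimum at ωB97M-V/def2-TZVP//B3LYP-D3(BJ)/def2-SVP in the gas phase: the ethyl member, 33.1 kcal/mol, and the cyclobutyl member, 33.2 kcal/mol, and the propyl member, 33.6 kcal/mol, about the same; the methoxycarbonyloxy member, 36.9 kcal/mol, and the formyl member, 37.3 kcal/mol, and the propanoyl member, 37.7 kcal/mol, about the same. How wide is that ladder? Its width comes out as a range of 4.6 kcal/mol between the lowest and the highest value of the barrier in electronic energy above the reactant at its lowest located minimum at ωB97M-V/def2-TZVP//B3LYP-D3(BJ)/def2-SVP in the gas phase in the series. Does that width belong to one functional alone? The geometry method supplies a second figure, a range of 5.4 kcal/mol between the lowest and the highest value of the barrier in electronic energy above the reactant at its lowest located minimum at B3LYP-D3(BJ)/def2-SVP in the gas phase in the series.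

A ladder of energies describes no structure. The saddle points come next, and with them a definition: the charges are IAO charges and the bond orders are of Wiberg's kind, in the IAO basis, at B3LYP-D3(BJ)/def2-SVP. Where on the path do the six saddle points stand? The transition state is central in all six members.

Of the two breaking bonds, which has come further? Take one member from each family. At the transition state of the cyclobutyl member, C3-O1 is further along than C2-C6. In the second family, at the transition state of the formyl member, C2-C6 is less advanced than C3-O1. In the third, C3-O1 is further along than C2-C6 at the transition state of the methoxycarbonyloxy member.

A statement of that kind names no distance. How long is each bond at the saddle point, then? In rising order of the length of C2-C6 at the transition state: the cyclobutyl member, 1.66 Å, and the ethyl member, 1.67 Å, and the propyl member, 1.67 Å, and the methoxycarbonyloxy member, 1.69 Å, about the same; the propanoyl member, 1.73 Å, and the formyl member, 1.74 Å, about the same. The carbon-oxygen bond is the other candidate. In rising order of the length of C3-O1 at the transition state: the methoxycarbonyloxy member, 2.17 Å, and the cyclobutyl member, 2.18 Å, and the ethyl member, 2.19 Å, and the propyl member, 2.19 Å, about the same; the formyl member, 2.23 Å, and the propanoyl member, 2.26 Å, about the same. Does the C3-O1 distance at the transition state go along with the barrier?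

Among the six members, in every pair that differs in both, the lower barrier in electronic energy above the reactant at its lowest located minimum at ωB97M-V/def2-TZVP//B3LYP-D3(BJ)/def2-SVP in the gas phase goes with the shorter C3-O1 distance at the transition state; in three further pairs the barrier differs though that distance does not.

Next come the charges on the ring atoms. Does O1 look different from one family to another? The calculation has a charge of -0.47 e on O1 at the transition state of the cyclobutyl member and a charge of -0.45 e on O1 at the transition state of the formyl member. The partner of O1 in the departing molecule, C6, shows a charge of 0.52 e on C6 at the transition state of the cyclobutyl member and a charge of 0.53 e on C6 at the transition state of the formyl member. C3 remains, the atom bonded to both O1 and C8 as drawn. In rising order of the charge on C3 at the transition state: the methoxycarbonyloxy member, -0.13 e, and the cyclobutyl member, -0.11 e, and the ethyl member, -0.11 e, and the propyl member, -0.11 e, about the same; the formyl member, -0.08 e, and the propanoyl member, -0.08 e, about the same. Does the charge on C3 at the transition state go along with the barrier?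

Among the six members, in every pair that differs in both, the lower barrier in electronic energy above the reactant at its lowest located minimum at ωB97M-V/def2-TZVP//B3LYP-D3(BJ)/def2-SVP in the gas phase goes with the more negative charge on C3 at the transition state; in three further pairs the barrier differs though that charge does not.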